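`FC(F)(S(Oc1ccc([C@@H:7](C)[C:1]([NH:6][c:4]2[n:3]cco2)=[O:2])cc1)(=O)=O)F`

I start with the rings. A benzene ring and an oxazole ring sit at the two ends of a chain of atoms. The benzene ring carries a triflate group at one position and C7 at the opposite position. C7 also holds a methyl group and bonds to C1. C1 is a carbonyl carbon with O2, and it bonds to N6. N6 holds H6 and bonds to C4 of the oxazole ring, the ring carbon between the ring oxygen and N3.

`FC(F)(S(Oc1ccc([C@@H:7](C)[C:1]([NH:6][c:4]2[n:3]cco2)=[O:2])cc1)(=O)=O)F`

The moving part is C1-N6, and I read it straight off the labels. No bond forms or breaks: this is a turn around the carbon-nitrogen bond of an N-aryl amide. I need a source for the numbers. Both geometries and energies rest on OrbMol v2, a neural network potential.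

A forecast came first; it saw a note on the starting form, the drawing and the kind of step, and no number. It reasoned that N6 shared its lone pair between the carbonyl and the electron-poor oxazole ring, which weakened the partial double bond along C1-N6 and promised a lower barrier than in an ordinary alkyl amide or a plain anilide. It took the start, with H6 beside O2, for the unusual rotamer, with the ring pushed against the crowded C7 and the dipoles poorly arranged, and it took the end, with C4 beside O2, for the normal one, so it called the step downhill. It trimmed that gain, as the oxazole offered no ring hydrogen next to C4 and a ring oxygen or N3 had to sit near O2, with their lone pairs repelling. At the transition state it pictured the nitrogen lone pair leaving the carbonyl and turning fully toward the oxazole, with some pyramidalisation at N6. It built the barrier from the normal rotamer and then took off the energy of the higher start. It had C1-N6 stretching as the bond lost its double-bond character, and it gave the remote aryl group with its triflate only a minor role.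

I turn to the calculation. OrbMol v2 was built to copy ωB97M-V/def2-TZVPD. I begin with the turn itself. The side of O2 is held by H6 in the first minimum and by C4 in the second minimum. The torsion angle O2-C1-N6-H6 is about 5° in the first minimum, 75° at the transition state and about -170° in the second minimum. At the saddle point the torsion O2-C1-N6-C4 comes to -60°; it is about 180° in the first minimum and about 0° in the second minimum. At the transition state both groups on N6 lean toward O2, one on each face of the carbonyl plane. Then I look at the bonds. C1-N6 comes to 1.46 Å at the saddle, against 1.39 Å in the first minimum and 1.38 Å in the second minimum. The guess of 1.44 Å for the axis at the transition state proved 0.02 Å too short. C1-O2 passes from 1.21 Å in the first minimum to 1.19 Å in the transition structure and to 1.21 Å in the second minimum. In the first minimum C1-C7 is 1.52 Å, at the saddle point 1.51 Å, in the second minimum 1.53 Å. Now I check the nitrogen. The sum of the three bond angles at N6 is 360° in the first minimum, about 345° at the transition state and 359° in the second minimum. Next I check the ring on N6. A turn about N6-C4 comes with the motion. The departure from flat about N6-C4 is about 20° in the first minimum, about 35° at the saddle point and about 25° in the second minimum.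

Energy comes last. Numbers mean gas-phase electronic energy, measured from the starting form. The path climbs over a 14.6 kcal/mol barrier. The path began from one initial conformer. The guess for the barrier, 12.5 kcal/mol, came out 2.1 kcal/mol too low. Counted from the start, the final form is 3.3 kcal/mol higher. The guess for end minus start, -3.0 kcal/mol, proved 6.3 kcal/mol too low. I also read off 11.3 kcal/mol for the reverse step. Just one of the two paths over the top was computed.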